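`CC(=O)/[CH:3]=[CH:1]/[CH:7]=[CH2:2].FC(F)[CH:4]=[O:6]`

Six reacting atoms make the ring: C3, C1, C7, C2, C4 and O6. Here is the step as drawn: `CC(=O)/[CH:3]=[CH:1]/[CH:7]=[CH2:2].FC(F)[CH:4]=[O:6]>>CC(=O)[C@H:3]1[CH:1]=[CH:7][CH2:2][C@H:4](C(F)F)[O:6]1`. As drawn, from left to right, this step is a hetero-Diels-Alder reaction of a diene with a heterodienophile. I read the changes off the drawing. C2-C4 is a new bond. C3-O6 is a new bond. C4-O6 drops to a single bond. C1-C3 drops to a single bond, C2-C7 drops to a single bond, and C7-C1 rises to a double bond. The acetyl group stays on C3 and the difluoromethyl group stays on C4. The transition state is exo, with difluoromethyl as its reference group, and in it the acetyl carbonyl group is s-cis to the C1-C3 double bond.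

That fixes the structures. Now the open questions. How high is the barrier? From which starting point do I count it? What happens to the number when I keep the structures and change the level? What does a continuum medium do to it? And where does the step end?

I need one convention before any energy: energies are given in electronic energy at ωB97M-V/def2-TZVP//B3LYP-D3(BJ)/def2-SVP in the gas phase and a barrier is counted from the separated molecules, unless something else is named. I start with a 20.0 kcal/mol barrier above the separated molecules, in electronic energy at ωB97M-V/def2-TZVP//B3LYP-D3(BJ)/def2-SVP in the gas phase. Next I move my zero to the complex of the two partners. There the saddle point carries a 20.1 kcal/mol barrier above the complex of the two partners, in electronic energy at ωB97M-V/def2-TZVP//B3LYP-D3(BJ)/def2-SVP in the gas phase.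

I turn to the level of the geometry and compare the two zeros there. The saddle point carries a 13.3 kcal/mol barrier above the separated molecules, in electronic energy at B3LYP-D3(BJ)/def2-SVP in the gas phase. Counted from the complex of the two partners the barrier in electronic energy at B3LYP-D3(BJ)/def2-SVP in the gas phase is 3.2 kcal/mol higher than counted from the separated molecules. Keep basis-set superposition in mind: with a double-zeta basis, partners that sit close use each other's basis functions, so the complex and the saddle point both come out a few kcal/mol too low relative to the separated molecules.

I leave the starting point there. Now I hold the structures fixed and change only the method. Level after level on the same structures (the saddle point and the minima on both sides, from B3LYP-D3(BJ)/def2-SVP), the barrier in electronic energy above the separated molecules in the gas phase reads 13.3 kcal/mol at B3LYP-D3(BJ)/def2-SVP, 11.4 kcal/mol at PBE0-D3(BJ)/def2-SVP, 15.8 kcal/mol at PBE0-D3(BJ)/def2-TZVP and 20.0 kcal/mol at ωB97M-V/def2-TZVP. I take the steps against the geometry's level one at a time. With B3LYP-D3(BJ)/def2-SVP as the reference, PBE0-D3(BJ)/def2-SVP//B3LYP-D3(BJ)/def2-SVP gives a barrier, counted from the separated molecules, that is 1.9 kcal/mol lower, in electronic energy in the gas phase. With B3LYP-D3(BJ)/def2-SVP as the reference, PBE0-D3(BJ)/def2-TZVP//B3LYP-D3(BJ)/def2-SVP gives a barrier, counted from the separated molecules, that is 2.5 kcal/mol higher, in electronic energy in the gas phase.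

The medium comes last. I begin with one solvent under two continuum models. Going from the gas phase to a conductor-like polarizable continuum model of acetonitrile at B3LYP-D3(BJ)/def2-SVP, in electronic energy, raises the barrier, counted from the separated molecules, by 1.8 kcal/mol. Going from the gas phase to the SMD (solvation model based on density) continuum model of acetonitrile at B3LYP-D3(BJ)/def2-SVP, in electronic energy, raises the barrier, counted from the separated molecules, by 1.3 kcal/mol. Then I take a second solvent, again under two models. Going from the gas phase to a conductor-like polarizable continuum model of toluene at B3LYP-D3(BJ)/def2-SVP, in electronic energy, moves the barrier, counted from the separated molecules, by 1.0 kcal/mol: the two values count as about the same. Going from the gas phase to the SMD (solvation model based on density) continuum model of toluene at B3LYP-D3(BJ)/def2-SVP, in electronic energy, moves the barrier, counted from the separated molecules, by 0.9 kcal/mol: the two values count as about the same.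

Where does the step lead? The path ends with a reaction energy of -23.8 kcal/mol between the minima at the two ends of the path, in electronic energy at B3LYP-D3(BJ)/def2-SVP in the gas phase. The calculation also gives a reaction energy of -27.9 kcal/mol between the minima at the two ends of the path, in electronic energy at ωB97M-V/def2-TZVP//B3LYP-D3(BJ)/def2-SVP in the gas phase.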